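The step `COC(=O)C[N+:6](=[CH2:9])[O-:2].C[C:1](C)=[S:5]>>COC(=O)C[N:6]1[CH2:9][S:5][C:1](C)(C)[O:2]1` calls for two new bonds, C9-S5 and O2-C1. C9-N6 drops to a single bond, and S5-C1 drops to a single bond. N6-O2 is drawn single on both sides.

As drawn, from left to right, this step is a 1,3-dipolar cycloaddition of a nitrone to a thiocarbonyl group.

Partner A is `[CH2:9]=[N+:6]([O-:2])CC(=O)OC`, which bears O2, N6 and C9, and partner B is `C[C:1](C)=[S:5]`, which bears C1 and S5. C9 is a methylene end. N6 carries the formal positive charge and, through one methylene, the ester group. O2 carries the formal negative charge, and C1 bears two methyl groups. In the drawn product neither formal charge remains, and N6, C9, S5, C1 and O2 make up a ring of five atoms.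

How far apart do the bonding atoms stand at the saddle point? The optimised structure has C9-S5 at 2.58 Å and O2-C1 at 2.08 Å at the transition state. The ring at the other end of the path has C9-S5 measuring 1.86 Å at the product end of the path and O2-C1 measuring 1.46 Å.

Lengths alone leave open how much bonding exists at that point. The charges are IAO charges and the bond orders are of Wiberg's kind, in the IAO basis, at B3LYP-D3(BJ)/def2-SVP. In these terms, the bond order of C9-S5 at the transition state, 0.29, and that of O2-C1, 0.33, are about the same. In the calculation, C9-S5 has made 28% of its change in bond order at the transition state, and O2-C1 has made 33% of its change in bond order. The pair shows a synchronicity of 0.91 at the transition state.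

What has happened to the bonds that give way? The same structure has C9-N6 with a bond order of 1.48 at the transition state, S5-C1 with a bond order of 1.48 and N6-O2 with a bond order of 1.20.

Where does this place the saddle point between the two ends? The saddle point is early, and on average the two forming bonds stand at 31% of their change in bond order at the transition state.

Which partner gives electrons on the way there? Partner A has given up 0.09 e of charge at the transition state, and partner B has taken up 0.09 e of charge at the transition state. The frontier orbitals offer two pairings, and the gap from the HOMO of partner B to the LUMO of partner A at B3LYP-D3(BJ)/def2-SVP, 4.8 eV, is larger than the gap from the HOMO of partner A to the LUMO of partner B at B3LYP-D3(BJ)/def2-SVP, 4.5 eV.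

The next questions concern energy. Unless something else is named, barriers are counted from the separated molecules and given in free energy (harmonic, 1 M), in the gas phase, at ωB97M-V/def2-TZVP//B3LYP-D3(BJ)/def2-SVP.

What does it cost to bend each partner into shape? The electronic distortion energy of partner A at B3LYP-D3(BJ)/def2-SVP in the gas phase, 8.7 kcal/mol, is larger than that of partner B, 6.6 kcal/mol. Against this cost stands an electronic interaction energy of -25.2 kcal/mol between the two distorted partners at the transition state at B3LYP-D3(BJ)/def2-SVP in the gas phase.

How high is the climb? The calculation finds a barrier of 10.6 kcal/mol in free energy (harmonic, 1 M) above the separated molecules at ωB97M-V/def2-TZVP//B3LYP-D3(BJ)/def2-SVP in the gas phase.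

Where does the step end? The ring comes out with a reaction energy that comes to -16.6 kcal/mol in free energy (harmonic, 1 M) between the separate, relaxed molecules of the two sides at ωB97M-V/def2-TZVP//B3LYP-D3(BJ)/def2-SVP in the gas phase.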